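The groups on the reacting atoms can be read straight off the drawing: `c1coc(/[CH:4]=[CH:9]/[CH2:1][B:3]2OCCO2)c1>>c1coc([C@H:4]([CH:9]=[CH2:1])[B:3]2OCCO2)c1`. On the left stands `[CH:9](=[CH:4]\c1ccco1)/[CH2:1][B:3]1OCCO1`. There C4 carries one hydrogen and a furan ring, bonded through the furan carbon next to the ring oxygen. C4 is doubly bonded to C9, which carries one hydrogen and is joined to the methylene carbon C1. C1 holds B3, and B3 carries two oxygen atoms as well. A two-carbon bridge ties those two oxygens back together, giving a cyclic boronic ester. That ester ring has five members: one boron, two oxygens and two carbons. The furan ring also has five members: four carbons and one oxygen.

On the right stands `[CH2:1]=[CH:9][C@H:4]([B:3]1OCCO1)c1ccco1`. Here C4 holds four different groups: the furan ring, B3, one hydrogen and C9. C4 is therefore a stereocentre, and it is drawn with one defined configuration. C9 and C1 make up a vinyl group, with C1 as its methylene end and two hydrogens on that carbon.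

The step drawn here, read from left to right, is a 1,3-borotropic shift of an allylboron compound.

Follow the boron through the drawing. It starts on C1 and ends on C4, at the opposite end of the three-carbon chain C1, C9, C4. One bond forms and one bond breaks: B3-C4 forms and B3-C1 breaks. In the same step, C1-C9 rises to a double bond and C9-C4 drops to a single bond. The two sides are isomers, with every atom of the left side present on the right. The hydrogens stay where they were, with two on C1 and one each on C9 and C4. The furan ring and the ester ring are drawn the same on both sides.

The surroundings of the boron do change. In the reactant, B3 sits on a carbon with one carbon neighbour, C9. In the product, B3 sits on a carbon with two carbon neighbours, C9 and the furan carbon. The furan ring stays on C4 throughout, and its partner on that carbon goes from a doubly bonded C9 to a singly bonded C9 that heads the vinyl group.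

Energies are electronic, at B3LYP-D3(BJ)/def2-SVP in the gas phase, counted from the minimum at the reactant end of the path; how far a bond has come means the share made of its change in Wiberg bond order between the path's two ends. The step has a barrier of 43.6 kcal/mol and a reaction energy of +8.6 kcal/mol. The saddle point in numbers: B3-C4 1.84 Å (bond order 0.48) and B3-C1 1.94 Å (bond order 0.42). The 135 steps of its class, computed alike, have a median of 54% for how far the two forming and breaking bonds have come at the saddle point, and eight of ten lie between 49% and 59%; here it is 54% on the mean: this step lies inside that span. Halved at the median of their reaction energies, +4.5 kcal/mol, these steps show a median of 52% at the saddle points of the less uphill half and of 54% in the other half: 2 points apart, the less uphill half the less far along, but step by step the tie is weak (a correlation of +0.49 between reaction energy and progress; under +0.50): in this class the two halves do not part clearly; this step is of the more uphill half. Three classes, computed alike and ordered by their median reaction energies, each with that median and, behind it, the median of how far the bonds have come at its saddle points: a 1,2-shift of hydrogen in a singlet carbene, 127 steps: -55.2 kcal/mol, 48%; a 1,3-dipolar cycloaddition of an azimine to an alkene, 202 steps: -29.3 kcal/mol, 39%; this step's class, 135 steps: +4.5 kcal/mol, 54%. In this step's class the bonds have come within 5 points of the class's median in eight of ten or more of the steps: so much to allow for on a next step of the class.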